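The drawn reaction is `c1cc(ccc1)-c1c2c(C(=O)N[C@H:4]2c2ccc(O)cc2)[nH]n1.C1([N:9]([O:1])C(c2c1cccc2)=O)=O>>C1(c2[nH]nc(c2[C:4](c2ccc(O)cc2)N1)-c1ccccc1)=O.[N:9]1(C(=O)c2ccccc2C1=O)[OH:1]`. The substrate holds a five-membered lactam ring fused to a pyrazole, and that pyrazole carries a phenyl ring. C4 is bonded to the lactam nitrogen, to a hydroxyphenyl ring, to a pyrazole carbon and to H4. In the phthalimide oxyl, O1 stands on N9 and carries the unpaired electron. The C4-H4 bond breaks and the H4-O1 bond forms.

In kind, the step is a hydrogen atom transfer to the phthalimide N-oxyl radical.

How high should the barrier be, judged from the structures alone? The forecaster saw the drawings, the bonds that change, the method and the questions, and no number. The forecaster reasoned that the barrier would depend mainly on the driving force, on polar effects and on how well the partners could align. It argued that the amide nitrogen, the hydroxyphenyl ring and the pyrazole ring would all help to delocalise the radical at C4. The forecaster expected the C4-H4 bond to be considerably weaker than an ordinary benzylic one, and it expected the new oxygen-hydrogen bond to be fairly strong. It concluded that the step should clearly release energy. The forecaster reasoned that the electrophilic oxyl oxygen would meet electron-rich groups at C4, and it thought this polar match should ease the step further. In the gas phase, the partners would have to give up part of their attraction to bring O1 collinear with H4 and C4. The forecaster judged that this cost would only partly offset those advantages.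

What should the transition state look like? The forecaster reasoned that a step releasing energy should have an early transition state, though not an extreme one. It pictured a stretched C4-H4 bond and a forming H4-O1 bond.

Now for the energies. For these, barriers count from the complex of the two partners, as gas-phase free energy (1 atm, 298 K, low modes after Grimme). The source of both energies and geometries is OrbMol v2, which is a neural network potential. The potential mimics ωB97M-V/def2-TZVPD. A small network taught on similar steps at the potential's target DFT level corrected the electronic energies.

What does the step give back? The two sides differ by a reaction energy that comes to -7.1 kcal/mol, from start to end of the path, the products staying together as one complex.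

How high is the climb? The computation shows an activation barrier of 16.5 kcal/mol. The blind forecast of 9.0 kcal/mol for the barrier came out 7.5 kcal/mol too low. The start is one located arrangement of the partners, in one conformer, which need not be the lowest.

What happens around the oxyl oxygen? The N9-O1 bond shows an N9-O1 length of 1.25 Å at the start of the path, an N9-O1 distance of 1.32 Å at the transition state and an N9-O1 distance of 1.36 Å at the product end.

How far has the carbon-hydrogen bond stretched? The substrate side has a C4-H4 distance of 1.10 Å at the reactant end, and the saddle point has C4-H4 of length 1.30 Å at the saddle. The guess of 1.25 Å for C4-H4 lay 0.05 Å too short.

And the new oxygen-hydrogen bond? The product side has H4-O1 measuring 0.97 Å at the path's product end, and the saddle point has H4-O1 measuring 1.25 Å in the transition structure. The forecast of 1.30 Å for H4-O1 was 0.05 Å too long. Thermal terms come from the potential without the correction.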